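What can be read off the drawing before any energy is asked for? In `C/[N+:9]([CH2-:8])=[CH:1]/C#N` the carbon C1 carries a cyano group and a hydrogen, N9 carries a methyl group and the formal positive charge, and C8 is a bare methylene end with the formal negative charge. In `CO/[CH:5]=[CH:3]/C` C5 carries a methoxy group and C3 a methyl group. C1-C3 forms and C8-C5 forms, so a ring closes. The product `CO[C@@H]1CN(C)[C@@H](C#N)[C@H]1C` is a saturated five-membered ring with one nitrogen in it.

How high should the climb be? The forecaster reasoned that the cyano group pulls electron density out of the first molecule and that the methoxy group pushes density into the second. It reasoned that this pairing would make the addition cheap, yet that the cyano group would also steady the starting ylide. The release of energy was expected to be strong, since two pi bonds and a separation of charge would be exchanged for two sigma bonds.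

A number needs its convention before it means anything: unless something else is named, an energy here is an electronic energy at ωB97M-V/def2-TZVP on geometries from B3LYP-D3(BJ)/def2-SVP in the gas phase, and a barrier is counted from the separated molecules. For the exo saddle point the calculation finds a 7.3 kcal/mol barrier in electronic energy above the separated molecules at ωB97M-V/def2-TZVP//B3LYP-D3(BJ)/def2-SVP in the gas phase. On that climb, the blind forecast of 14.0 kcal/mol for the barrier in electronic energy above the separated molecules at ωB97M-V/def2-TZVP//B3LYP-D3(BJ)/def2-SVP in the gas phase came out 6.7 kcal/mol too high. The ring closure ends with a reaction energy in electronic energy between the separate, relaxed molecules of the two sides at ωB97M-V/def2-TZVP//B3LYP-D3(BJ)/def2-SVP in the gas phase that comes to -61.6 kcal/mol. The blind forecast of -38.0 kcal/mol for the reaction energy in electronic energy between the separate, relaxed molecules of the two sides at ωB97M-V/def2-TZVP//B3LYP-D3(BJ)/def2-SVP in the gas phase came out 23.6 kcal/mol too high.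

Which kind of energy is meant? Zero-point energy is the vibrational energy that a molecule keeps even in its ground vibrational state. With it included the same saddle point has an 8.3 kcal/mol barrier in electronic energy with zero-point energy above the separated molecules at ωB97M-V/def2-TZVP//B3LYP-D3(BJ)/def2-SVP in the gas phase. The next kind yields a 7.7 kcal/mol barrier in enthalpy above the separated molecules at ωB97M-V/def2-TZVP//B3LYP-D3(BJ)/def2-SVP in the gas phase. The free energy comes as a 21.3 kcal/mol barrier in free energy (harmonic, 1 atm) above the separated molecules at ωB97M-V/def2-TZVP//B3LYP-D3(BJ)/def2-SVP in the gas phase. Treating the low modes differently leaves a 21.6 kcal/mol barrier in free energy (low modes after Grimme, 1 atm) above the separated molecules at ωB97M-V/def2-TZVP//B3LYP-D3(BJ)/def2-SVP in the gas phase. Changing the standard state leads to a 19.7 kcal/mol barrier in free energy (low modes after Grimme, 1 M) above the separated molecules at ωB97M-V/def2-TZVP//B3LYP-D3(BJ)/def2-SVP in the gas phase.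

From where is the count taken? The two molecules form a complex on their way, and starting there one obtains a 12.2 kcal/mol barrier in electronic energy above the complex of the two partners at ωB97M-V/def2-TZVP//B3LYP-D3(BJ)/def2-SVP in the gas phase. Endo and exo go by the alkene's methyl group here, and not by its ether group.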